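`N#C/[CH:9]=[CH:2]/[CH:4]=[CH2:7].O=[N+]([O-])[CH:6]=[CH2:8]`

I start with the bonds. C7-C6 forms. C9-C8 forms. Both join the diene `[CH2:7]=[CH:4]/[CH:2]=[CH:9]/C#N` to the alkene `[CH2:8]=[CH:6][N+](=O)[O-]`. C7-C4 drops to a single bond. C2-C9 drops to a single bond. C6-C8 drops to a single bond. C4-C2 rises to a double bond. The product `N#C[C@@H:9]1[CH:2]=[CH:4][CH2:7][C@H:6]([N+](=O)[O-])[CH2:8]1` holds a ring of six carbon atoms, with the cyano group on C9 and the nitro group on C6. At the saddle point the reacting atoms form a ring of six atoms, and the shape is endo.

How high is the barrier? In which kind of energy do I quote it? From which starting point do I count? I fix a convention before any number: the level is ωB97M-V/def2-TZVP//B3LYP-D3(BJ)/def2-SVP in the gas phase and the energies are given in electronic energy, unless something else is named; a barrier is counted from the separated molecules.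

For the bare saddle point the calculation gives a 16.8 kcal/mol barrier in electronic energy above the separated molecules at ωB97M-V/def2-TZVP//B3LYP-D3(BJ)/def2-SVP in the gas phase.

Now I change the kind of energy, one step at a time. Zero-point energy comes next, and I get an 18.9 kcal/mol barrier in electronic energy with zero-point energy above the separated molecules at ωB97M-V/def2-TZVP//B3LYP-D3(BJ)/def2-SVP in the gas phase.

The enthalpy of activation is the gap in heat content between the transition state and its starting point, thermal terms included. Here it comes out as a 17.9 kcal/mol barrier in enthalpy above the separated molecules at ωB97M-V/def2-TZVP//B3LYP-D3(BJ)/def2-SVP in the gas phase.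

Then free energy. The harmonic treatment yields a 32.3 kcal/mol barrier in free energy (harmonic, 1 atm) above the separated molecules at ωB97M-V/def2-TZVP//B3LYP-D3(BJ)/def2-SVP in the gas phase.

What happens when the low modes are treated after Grimme? I find a 32.7 kcal/mol barrier in free energy (low modes after Grimme, 1 atm) above the separated molecules at ωB97M-V/def2-TZVP//B3LYP-D3(BJ)/def2-SVP in the gas phase.

What does the standard state change? With it switched, the computed value is a 30.8 kcal/mol barrier in free energy (low modes after Grimme, 1 M) above the separated molecules at ωB97M-V/def2-TZVP//B3LYP-D3(BJ)/def2-SVP in the gas phase.

Now the starting point. I go back to electronic energy and count from the complex of the two partners, which leaves an 18.9 kcal/mol barrier in electronic energy above the complex of the two partners at ωB97M-V/def2-TZVP//B3LYP-D3(BJ)/def2-SVP in the gas phase.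

In free energy the same zero carries a 22.7 kcal/mol barrier in free energy (low modes after Grimme, 1 M) above the complex of the two partners at ωB97M-V/def2-TZVP//B3LYP-D3(BJ)/def2-SVP in the gas phase.

How far apart do the two zeros lie at the level of the geometry? There, counted from the complex of the two partners the barrier in electronic energy at B3LYP-D3(BJ)/def2-SVP in the gas phase is 3.4 kcal/mol higher than counted from the separated molecules. One caution: in a basis of this size each partner borrows the other's basis functions once the two are close, which lowers the complex and the transition state by a few kcal/mol against the separated molecules (basis-set superposition).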